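Let us put the two structures on the board, `C=[CH:2]C[C:1]#[C:9][NH2:6]` on the left and `C=[C:2]1C[CH:1]1[C-:9]=[NH2+:6]` on the right, and begin with the forecaster's first thought. The forecaster pictured a hydrogen that would hop from one carbon to another while those two carbons join. It reasoned that the carbon chain around the triple bond would have to bend before its inner carbon could reach both partners. It also thought that the bond to the migrating hydrogen would be hard to break. From these costs the forecaster expected a barrier above that of ordinary pericyclic steps.

Then comes the question of where on the path the saddle point would sit. The forecaster judged the product to be less stable than the reactant, and from that it expected a late transition state. The new bond to hydrogen should then be close to its final length, in the forecaster's view. The forecaster thought that the new carbon-carbon bond would still be stretched but clearly forming.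

Now we read the drawings ourselves. In the reactant, C2 is the inner carbon of the terminal double bond and it carries H2. A single methylene group links C2 to C1, and C1 is one end of the triple bond. The other end is C9, which bears the amino nitrogen N6. On the product side C2-C1 is a new bond, so C2, the methylene carbon and C1 make up a three-membered ring. The double bond to the terminal methylene group stays on C2 and now points out of that ring. C1-H2 forms and C2-H2 breaks, so H2 ends up on the neighbouring ring atom. C9 is drawn with a negative formal charge and N6 with a positive one. At the saddle point C1, C2 and H2 form a ring of three atoms, while C9 and N6 lie outside it.

We start with geometry. The hydrogen sets out from a C2-H2 distance of 1.10 Å at the reactant end of the path. In the optimised saddle point we find a C2-H2 distance of 1.32 Å at the transition state, and on the receiving side a C1-H2 distance of 1.32 Å. On that receiving bond, the forecast of 1.35 Å for C1-H2 is 0.03 Å longer than the calculated value and counts as a hit. For reference, this bond ends at a C1-H2 distance of 1.11 Å at the product end of the path. Next we turn to the ring closure, where the calculation has a C2-C1 distance of 1.68 Å at the transition state. The forecast of 1.95 Å for C2-C1 is 0.27 Å longer than the calculated value. That bond settles at a C2-C1 distance of 1.49 Å at the product end of the path.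

What moves along the reaction coordinate? The saddle point has a single imaginary frequency of 1273i cm-1. Within that mode, of the stretching of the three forming and breaking bonds in the imaginary mode, C2-H2 makes up 54%, and of the stretching of the three forming and breaking bonds in the imaginary mode, C1-H2 makes up 44%. For the carbon-carbon contact, of the stretching of the three forming and breaking bonds in the imaginary mode, C2-C1 makes up 2%.

To ask how far each bond has come we need a convention: charges are IAO charges and bond orders are Wiberg bond orders in the IAO basis, at B3LYP-D3(BJ)/def2-SVP. For the three-atom ring the analysis shows C1-H2 with a bond order of 0.42 at the transition state, C2-C1 with a bond order of 0.56 and C2-H2 with a bond order of 0.44. Outside the ring we find N6-C9 with a bond order of 1.47 and C9-C1 with a bond order of 1.59. Bond by bond, C1-H2 has made 46% of its change in bond order, and C2-C1 has made 59% of its change in bond order. For the bond that gives up the hydrogen, C2-H2 has made 54% of its change in bond order. Over the whole set, the three forming and breaking bonds have made 53% of their change in bond order on average. As to the place of the saddle point on the path, the blind forecast that the transition state would be late does not hold: the transition state is central. We also note that the path runs in one stage.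

The energies remain, and they too need a convention: the level is ωB97M-V/def2-TZVP//B3LYP-D3(BJ)/def2-SVP in the gas phase and the energies are given in electronic energy, unless something else is named; a barrier is counted from the minimum at the reactant end of the path. Between the two ends of the path we get a reaction energy in electronic energy between the minima at the two ends of the path at ωB97M-V/def2-TZVP//B3LYP-D3(BJ)/def2-SVP in the gas phase that comes to 24.8 kcal/mol. For the climb to the saddle point the calculation gives a barrier in electronic energy above the minimum at the reactant end of the path at ωB97M-V/def2-TZVP//B3LYP-D3(BJ)/def2-SVP in the gas phase that comes to 79.4 kcal/mol. Regarding that height, the blind forecast of 62.0 kcal/mol for the barrier in electronic energy above the minimum at the reactant end of the path at ωB97M-V/def2-TZVP//B3LYP-D3(BJ)/def2-SVP in the gas phase lies 17.4 kcal/mol under the calculated value.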